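In `COC(=O)[C:3](C#N)=[N+:2]=[N-:8].C/[N:6]=[CH:9]/CCC#N>>COC(=O)[C@@:3]1(C#N)[N:2]=[N:8][N:6](C)[C@@H:9]1CCC#N` I have two bonds to make, C3-C9 and N8-N6. No bond breaks as drawn. C3-N2 drops to a single bond, and C9-N6 drops to a single bond.

As drawn, from left to right, this step is a 1,3-dipolar cycloaddition of a diazo compound to an imine.

I read the partners next. C3 carries the ester group and a cyano group. It is joined to N2, and N2 is joined to N8. N2 bears the formal plus charge and N8 the formal minus charge. In the other molecule, N6 carries a methyl group. C9 carries a hydrogen and a chain of two methylene groups that ends in a second cyano group. The product has no formal charges. Its ring has five atoms: C3, N2, N8, N6 and C9.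

Now I fix the structures I am working with. The saddle point and the minima on both sides were optimised at B3LYP-D3(BJ)/def2-SVP, in gas phase. Each other level is a single point on those geometries. At the saddle point the reacting atoms form a ring of five atoms. That structure is s-cis: the oxygen of the non-reacting carbonyl group on C3 stands on the same side of its bond to C3 as the double bond C3-N2.

Two questions are open. How high is the barrier? And how far does that number differ from level to level?

Unless something else is named, an energy here is an electronic energy at B3LYP-D3(BJ)/def2-SVP in the gas phase and a barrier is counted from the separated molecules.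

The calculation gives me a barrier that comes to 21.5 kcal/mol in electronic energy above the separated molecules at B3LYP-D3(BJ)/def2-SVP in the gas phase. The first single point brings a barrier that comes to 24.7 kcal/mol in electronic energy above the separated molecules at M06-2X/6-311+G(d,p)//B3LYP-D3(BJ)/def2-SVP in the gas phase. The second single point brings a barrier that comes to 22.9 kcal/mol in electronic energy above the separated molecules at PBE0-D3(BJ)/def2-TZVP//B3LYP-D3(BJ)/def2-SVP in the gas phase.

Now I turn to the whole step, from one side to the other. I start with a -16.9 kcal/mol reaction energy in electronic energy between the separate, relaxed molecules of the two sides at B3LYP-D3(BJ)/def2-SVP in the gas phase. The first single point has a -18.0 kcal/mol reaction energy in electronic energy between the separate, relaxed molecules of the two sides at M06-2X/6-311+G(d,p)//B3LYP-D3(BJ)/def2-SVP in the gas phase. The second single point has a -19.6 kcal/mol reaction energy in electronic energy between the separate, relaxed molecules of the two sides at PBE0-D3(BJ)/def2-TZVP//B3LYP-D3(BJ)/def2-SVP in the gas phase.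

Last, I set each barrier against the level of the geometry, in the same order. With B3LYP-D3(BJ)/def2-SVP as the reference, M06-2X/6-311+G(d,p)//B3LYP-D3(BJ)/def2-SVP gives a barrier, counted from the separated molecules, that is 3.2 kcal/mol higher, in electronic energy in the gas phase. And with B3LYP-D3(BJ)/def2-SVP as the reference, PBE0-D3(BJ)/def2-TZVP//B3LYP-D3(BJ)/def2-SVP gives a barrier, counted from the separated molecules, that is 1.4 kcal/mol higher, in electronic energy in the gas phase.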